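Three bonds to settle in `C[N+:4](C)([O-:6])[CH:7]1CC(C#N)(C#N)[CH2:3]1>>C[N:4](C)[OH:6].N#CC1(C#N)C[CH:7]=[CH:3]1`: H3-O6 must form, H3-C3 must break, C7-N4 must break.

The step drawn here, read from left to right, is a Cope elimination.

I read the reactant, `C[N+:4](C)([O-:6])[CH:7]1CC(C#N)(C#N)[CH2:3]1`, group by group. Its carbon ring has four members. One ring carbon carries two cyano groups. C7 bears N4, and C3 bears H3. C7 and C3 are bonded to each other. N4 also holds two methyl groups and O6. N4 has a formal positive charge and O6 a formal negative charge. So the chain runs H3, C3, C7, N4, O6, and H3 has to end up on O6.

On the right I write two molecules, `C[N:4](C)[OH:6]` and `N#CC1(C#N)[CH:3]=[CH:7]C1`. In one, N4 keeps its two methyl groups and O6 holds the former H3. In the other, C3-C7 rises to a double bond. The two cyano groups stay on their carbon.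

That is the drawn change. I now follow the path from the reactant end, one position at a time. Two conventions come in here. Bond orders are Wiberg bond orders in the IAO basis. Here the level is B3LYP-D3(BJ)/def2-SVP in the gas phase, energies are told in electronic energy and a barrier is measured from the minimum at the reactant end of the path, save where something else is named.

I watch H3-O6, H3-C3 and C7-N4. In the calculation, the point at 1% of the stretch of the path in which the bonds change has an electronic energy at B3LYP-D3(BJ)/def2-SVP in the gas phase of 9.1 kcal/mol above the minimum at the reactant end of the path, with 1.90 Å for H3-O6 (bond order 0.06), 1.11 Å for H3-C3 (0.87), 1.61 Å for C7-N4 (0.83).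

Where does the transition state lie? The transition state lies at 33% of the stretch of the path in which the bonds change.

How high does the path reach there? The climb comes out as a barrier of 22.7 kcal/mol in electronic energy above the minimum at the reactant end of the path at B3LYP-D3(BJ)/def2-SVP in the gas phase. Beside it stands a barrier of 29.4 kcal/mol in electronic energy above the minimum at the reactant end of the path at ωB97M-V/def2-TZVP//B3LYP-D3(BJ)/def2-SVP in the gas phase.

How far have the bond changes come at that saddle point? Judged by how far the bond changes have come at the transition state, 53% on average (under 40% early, over 60% late), the transition state is central; the per cent of the stretch says where it lies on the way, which is another measure.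

Which has come further there, H3-C3 or H3-O6? H3-C3 and H3-O6 are about equally far along at the transition state.

Do H3-C3 and H3-O6 change together or one after the other? Along the path H3-C3 and H3-O6 change together.

And H3-O6 with C7-N4? Along the path H3-O6 and C7-N4 change together.

Along the path the bonds change in one stage.

I go on along the path and check H3-O6, H3-C3 and C7-N4 again. On the computed path, the point at 75% of the stretch of the path in which the bonds change has an electronic energy at B3LYP-D3(BJ)/def2-SVP in the gas phase of 14.0 kcal/mol above the minimum at the reactant end of the path, with 0.99 Å for H3-O6 (bond order 0.80), 2.00 Å for H3-C3 (0.06), 2.41 Å for C7-N4 (0.12).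

The path goes on beyond the point at 75% of that stretch: the energy there is still 5.7 kcal/mol above the minimum at the product end of the path. The calculation gives a reaction energy of 8.3 kcal/mol in electronic energy between the minima at the two ends of the path at B3LYP-D3(BJ)/def2-SVP in the gas phase.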